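Student: How high is the barrier for this cycloaddition, and how far does the answer depend on the level that is named with it?

Tutor: Let us begin with what the drawings tell us. The diene is `Cl[C:1]([CH:7]=[CH2:5])=[CH2:2]`. Its chain runs C5, C7, C1, C2, with a methylene group at each end, and the chlorine atom sits on the inner carbon C1. The other molecule is `O=C(C(F)(F)F)[CH:8]=[CH2:6]`. Its double bond joins C8 and C6. C8 bears a carbonyl group, which in turn bears a trifluoromethyl group, while C6 is a plain methylene end.

Now look at the product, `O=C(C(F)(F)F)[C@@H:8]1[CH2:5][CH:7]=[C:1](Cl)[CH2:2][CH2:6]1`. Two new bonds are there: C5-C8 forms and C2-C6 forms. Inside the former diene, C5-C7 drops to a single bond and C1-C2 drops to a single bond, while C7-C1 rises to a double bond. C8-C6 drops to a single bond as well. The product is a cyclohexene with the chlorine on one carbon of its double bond and the ketone side chain on C8.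

At the saddle point the reacting atoms form a ring of six atoms; the diene is s-cis and the approach is endo.

For your question we need a convention, and here it is: the level is B3LYP-D3(BJ)/def2-SVP in the gas phase and the energies are given in electronic energy, unless something else is named; a barrier is counted from the separated molecules. The saddle point and the minima on both sides were optimised at this level, and every other level is a single point on those structures.

What does each change of level do to the barrier? How high does the barrier then stand at each of them? And what comes from the dispersion term alone?

I take the last question as the start. According to the calculation, at B3LYP-D3(BJ)/def2-SVP, in electronic energy, the D3(BJ) dispersion term lowers the barrier, counted from the separated molecules, by 9.7 kcal/mol.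

Next comes the other basis set under the same name: in electronic energy in the gas phase, the change from B3LYP-D3(BJ)/def2-SVP to B3LYP-D3(BJ)/def2-TZVP//B3LYP-D3(BJ)/def2-SVP raises the barrier, counted from the separated molecules, by 3.8 kcal/mol.

Then the two single points of another family. For one of them, in electronic energy in the gas phase, the change from B3LYP-D3(BJ)/def2-SVP to M06-2X/6-311+G(d,p)//B3LYP-D3(BJ)/def2-SVP raises the barrier, counted from the separated molecules, by 4.5 kcal/mol. For its companion, in electronic energy in the gas phase, the change from B3LYP-D3(BJ)/def2-SVP to M06-2X/def2-TZVP//B3LYP-D3(BJ)/def2-SVP raises the barrier, counted from the separated molecules, by 6.3 kcal/mol.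

The remaining level is this one: in electronic energy in the gas phase, the change from B3LYP-D3(BJ)/def2-SVP to PBE0-D3(BJ)/def2-SVP//B3LYP-D3(BJ)/def2-SVP lowers the barrier, counted from the separated molecules, by 1.4 kcal/mol.

With the shifts told, here are the heights themselves: with the saddle point and the minima on both sides kept as optimised at B3LYP-D3(BJ)/def2-SVP, the barrier in electronic energy above the separated molecules in the gas phase comes to 5.1 kcal/mol at B3LYP-D3(BJ)/def2-SVP, 14.8 kcal/mol at B3LYP/def2-SVP, 8.9 kcal/mol at B3LYP-D3(BJ)/def2-TZVP, 9.6 kcal/mol at M06-2X/6-311+G(d,p), 11.4 kcal/mol at M06-2X/def2-TZVP and 3.7 kcal/mol at PBE0-D3(BJ)/def2-SVP.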